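Student: When somebody quotes a barrier for this rearrangement, how far does the number move with the level that stands behind it?

Tutor: Let us start with the ring of atoms in which the bonds change. Follow the carbon chain of the starting molecule `FC(F)(F)[C:3]([CH2:6][CH2:5][CH:4]=[CH2:9])=[CH2:7]`: C7, C3, C6, C5, C4, C9. These six carbons carry everything that happens. C7 and C9 are the two methylene ends of the two double bonds, and the saturated link C5-C6 lies in the middle of the chain. In the reaction `FC(F)(F)[C:3]([CH2:6][CH2:5][CH:4]=[CH2:9])=[CH2:7]>>FC(F)(F)[C:3](=[CH2:6])[CH2:7][CH2:9][CH:4]=[CH2:5]` the bond C9-C7 forms and the bond C5-C6 breaks. C4-C5 rises to a double bond and C6-C3 rises to a double bond. C9-C4 drops to a single bond and C3-C7 drops to a single bond. At the saddle point the six reacting atoms form a ring, and its shape is a chair. The trifluoromethyl group stands on C3 on both sides of the arrow. Take the labels away and the product `C=CCCC(=C)C(F)(F)F` is the very molecule you began with.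

That leaves two questions. How high is the climb to the chair? And what becomes of that height when the level is exchanged? A word on conventions comes before any number: unless something else is named, an energy here is an electronic energy at B3LYP-D3(BJ)/def2-SVP in the gas phase, and a barrier is counted from the reactant at its lowest located minimum. The saddle point and the minima on both sides were optimised at that level, and every other level is a single point on those structures.

For the climb the calculation gives a barrier of 29.8 kcal/mol in electronic energy above the reactant at its lowest located minimum at B3LYP-D3(BJ)/def2-SVP in the gas phase. For the balance of the two sides it gives a reaction energy of 0.0 kcal/mol in electronic energy between the separate, relaxed molecules of the two sides at B3LYP-D3(BJ)/def2-SVP in the gas phase.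

Now we go through the other levels by their names, beginning with those that carry the same functional name. The calculation gives a barrier of 31.4 kcal/mol in electronic energy above the reactant at its lowest located minimum at B3LYP/def2-SVP//B3LYP-D3(BJ)/def2-SVP in the gas phase. Against the geometry's own level, going from B3LYP-D3(BJ)/def2-SVP to B3LYP/def2-SVP//B3LYP-D3(BJ)/def2-SVP, in electronic energy in the gas phase, raises the barrier, counted from the reactant at its lowest located minimum, by 1.6 kcal/mol. Next in this family the calculation gives a barrier of 30.3 kcal/mol in electronic energy above the reactant at its lowest located minimum at B3LYP/6-31G(d)//B3LYP-D3(BJ)/def2-SVP in the gas phase, and going from B3LYP-D3(BJ)/def2-SVP to B3LYP/6-31G(d)//B3LYP-D3(BJ)/def2-SVP, in electronic energy in the gas phase, moves the barrier, counted from the reactant at its lowest located minimum, by 0.5 kcal/mol, which counts as about the same.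

Then come the two levels with the next functional name, one basis set and then the other. The calculation gives a barrier of 28.8 kcal/mol in electronic energy above the reactant at its lowest located minimum at PBE0-D3(BJ)/def2-SVP//B3LYP-D3(BJ)/def2-SVP in the gas phase, and going from B3LYP-D3(BJ)/def2-SVP to PBE0-D3(BJ)/def2-SVP//B3LYP-D3(BJ)/def2-SVP, in electronic energy in the gas phase, moves the barrier, counted from the reactant at its lowest located minimum, by 1.0 kcal/mol, which counts as about the same. With the other basis set it gives a barrier of 28.8 kcal/mol in electronic energy above the reactant at its lowest located minimum at PBE0-D3(BJ)/def2-TZVP//B3LYP-D3(BJ)/def2-SVP in the gas phase, and going from B3LYP-D3(BJ)/def2-SVP to PBE0-D3(BJ)/def2-TZVP//B3LYP-D3(BJ)/def2-SVP, in electronic energy in the gas phase, moves the barrier, counted from the reactant at its lowest located minimum, by 1.0 kcal/mol, which counts as about the same.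

One level remains. Here the calculation gives a barrier of 34.2 kcal/mol in electronic energy above the reactant at its lowest located minimum at ωB97M-V/def2-TZVP//B3LYP-D3(BJ)/def2-SVP in the gas phase. What does that do to the number we began with? In the calculation, going from B3LYP-D3(BJ)/def2-SVP to ωB97M-V/def2-TZVP//B3LYP-D3(BJ)/def2-SVP, in electronic energy in the gas phase, raises the barrier, counted from the reactant at its lowest located minimum, by 4.4 kcal/mol.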